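`O=[C:2]=[CH:7]F.C[Si](C)(C)CC[CH:9]=[O:3]>>C[Si](C)(C)CC[C@@H:9]1[C@H:7](F)[C:2](=O)[O:3]1`

`O=[C:2]=[CH:7]Cl.C[Si](C)(C)CC[CH:9]=[O:3]>>C[Si](C)(C)CC[C@@H:9]1[C@H:7](Cl)[C:2](=O)[O:3]1`

Read from left to right, both reactions drawn here are of one class: each is a [2+2] cycloaddition of a ketene with a carbonyl compound to a beta-lactone.

The fluoro member and the chloro member share one aldehyde partner: its carbonyl carbon C9, double-bonded to O3 and bearing one hydrogen, is linked through two methylene groups to a trimethylsilyl group. They also share the ketene skeleton, in which the central carbon C2 has one double bond to C7 and another to an unlabelled oxygen. In both reactions two bonds form, C7-C9 and C2-O3, and these link the two ketene carbons with the carbon and oxygen of the aldehyde. No bond is drawn as breaking outright: C7-C2 drops to a single bond, and C9-O3 drops to a single bond. The one group that is changed is the halogen on C7: fluorine in the fluoro member, chlorine in the chloro member. This halogen sits directly on a reacting atom: C7 is an end of the new bond C7-C9, and it also bears one hydrogen. The products are four-membered lactones. In each product, C2 is the carbonyl carbon of the ring and O3 is the ring oxygen; C9 carries the silyl-bearing chain, and C7 carries the halogen and its hydrogen.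

No structure is optimised anew for either level: the geometries are those of B3LYP-D3(BJ)/def2-SVP; gaps of 1.0 kcal/mol or less are left uncalled; the two barriers have one kind of zero: the separated molecules; every barrier below is an electronic energy in the gas phase.

For the fluoro member the barrier at B3LYP-D3(BJ)/def2-SVP is 8.5 kcal/mol, for the chloro member it is 11.5 kcal/mol; the gap is 3.0 kcal/mol, and the lower barrier is the fluoro member's.

The barriers at ωB97M-V/def2-TZVP are 11.5 kcal/mol for the fluoro member and 15.9 kcal/mol for the chloro member: the fluoro member has the lower one, by 4.4 kcal/mol.

The fluoro member's barrier moves by +3.0 kcal/mol from B3LYP-D3(BJ)/def2-SVP to ωB97M-V/def2-TZVP, the chloro member's by +4.4 kcal/mol; taken as the chloro member's barrier less the fluoro member's, the gap is +3.0 kcal/mol at B3LYP-D3(BJ)/def2-SVP and +4.4 kcal/mol at ωB97M-V/def2-TZVP, a move of 1.4 kcal/mol.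

Among 461 counted pairs that 357 reactions of the class form, the median size of a barrier's move is 4.7 kcal/mol, that of a gap's move 0.7 kcal/mol; 1.5 kcal/mol or less holds for eight of ten gaps; 338 of the pairs have a gap that is called at B3LYP-D3(BJ)/def2-SVP: at ωB97M-V/def2-TZVP the order is kept in 306 of these, turned round in 4 and too close to call in 28; the count holds this pair too.

With a further pair of the class in view, the gap at B3LYP-D3(BJ)/def2-SVP carries over to ωB97M-V/def2-TZVP as it is, within 1.5 kcal/mol in eight cases of ten; a single barrier is another matter: its median move, 4.7 kcal/mol, is at least twice the gap's, 0.7 kcal/mol; the 1.5 kcal/mol comes from the spread of the gaps' moves and holds nothing of the error of either level.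

The gap of this pair moves by 1.4 kcal/mol, which lies within the 1.5 kcal/mol of eight in ten; and the order stands: the lower barrier is the fluoro member's at B3LYP-D3(BJ)/def2-SVP and at ωB97M-V/def2-TZVP.

How often such an estimate holds was counted on some computed cases of the class; for further cases it may hold less often.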